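What has to happen to the bonds in `Clc1cccc([C:1](/[CH:3]=[CH:7]\[CH:9]=[CH2:5])=[O:4])c1>>Clc1cccc([C:1]2=[CH:3][CH:7]=[CH:9][CH2:5][O:4]2)c1`, and how high is the barrier for it?

One new bond has to be made, C5-O4, and no bond breaks outright; the other five changes are changes of order. Let us walk through them along the chain. The starting ketone has the carbonyl carbon C1 double-bonded to O4, and C1 also carries the chlorophenyl ring, which is drawn the same on both sides of the arrow. From C1 the chain runs on through C3, C7 and C9 to C5, the methylene end. As drawn, C7-C3 and C5-C9 are double bonds, and C3-C1 and C9-C7 are the single bonds beside them. The double bond C7-C3 is drawn cis, with C1 and C9 on the same side of it. Read from the oxygen, the six atoms O4, C1, C3, C7, C9 and C5 form an open row of alternating double and single bonds, and its two ends are O4 and C5.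

Joining these two ends closes a six-membered ring made of those same six atoms. Now go round that ring in the product. O4 stands between C1 and C5 with two single bonds: C5-O4 forms, and C1-O4 drops to a single bond. C3-C1 rises to a double bond, so C1 now holds its aryl ring, O4 and the double bond to C3. C7-C3 drops to a single bond, and C9-C7 rises to a double bond. C5-C9 drops to a single bond, which leaves C5 as a methylene carbon bonded to O4 and C9. C3, C7 and C9 each keep their one hydrogen, and C5 keeps its two. Three double bonds in the open row thus become two in the ring, both between carbons, with the new C5-O4 bond in place of the third. Between these two structures the path crosses one saddle point, and its height is your second question.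

No structure was relaxed in a solvent: each number there rests on single points at the gas-phase geometries and is set against the gas phase; energies are electronic, at B3LYP-D3(BJ)/def2-SVP, the barrier counted from the minimum at the reactant end of the path; 0.5 kcal/mol or less counts as about the same. The calculation finds a barrier of 16.8 kcal/mol in the gas phase for this ring closure. With the conductor-like model, acetonitrile raises the barrier by 0.6 kcal/mol; toluene raises it by 0.3 kcal/mol: the second counts as about the same as in the gas phase. With SMD, acetonitrile lowers the barrier by 0.1 kcal/mol; toluene lowers it by 0.2 kcal/mol: both count as about the same as in the gas phase. For acetonitrile SMD leaves the barrier 0.7 kcal/mol below the conductor-like model's, the larger of the two gaps between the models. The charges are IAO charges. The labelled atoms are, as drawn, the carbonyl carbon C1, its oxygen O4, the chain carbons C3, C7 and C9, and the methylene carbon C5; at them C5-O4 forms, C3-C1 and C9-C7 rise to double bonds, and C1-O4, C7-C3 and C5-C9 drop to single bonds. The labelled atoms bear about as much charge, whatever its sign, at the transition state as at the reactant end of the path. Of every 100 steps computed alike whose labelled atoms bear about as much charge, signs aside, at the transition state, acetonitrile in the conductor-like model lowers the barrier in 55, leaves it about the same in 33 and raises it in 12: this step is one of the 12 with the higher barrier; in SMD acetonitrile leaves this step's barrier about the same.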